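`CC(C)/[CH:9]=[S+:4]/[O-:8].CC/[CH:3]=[CH:6]\C>>CC[C@@H:3]1[C@H:9](C(C)C)[S:4][O:8][C@@H:6]1C`

`CC(C)/[CH:9]=[S+:4]/[O-:8].C/[CH:6]=[CH:3]\c1ccco1>>CC(C)[C@H:9]1[S:4][O:8][C@@H:6](C)[C@H:3]1c1ccco1`

The two reactions shown share their class: either one, taken from left to right as drawn, is a 1,3-dipolar cycloaddition of a sulfine (a thiocarbonyl oxide) to an alkene.

The ethyl member and the 2-furyl member differ in one group: C3 bears an ethyl group in the ethyl member and a 2-furyl group in the 2-furyl member. The left-hand side of each reaction holds two molecules. One is the same sulfine in both members, with an isopropyl group on C9, a double bond between C9 and S4, a positive formal charge on S4 and a negative formal charge on O8. The other is an alkene with a double bond between C3 and C6 and a methyl group on C6. The right-hand side holds one molecule, a five-membered ring of C3, C9, S4, O8 and C6 with no formal charges. In both members, C9-C3 forms and O8-C6 forms as new bonds. C9-S4 drops to a single bond, and C3-C6 drops to a single bond. The group that differs stands directly on C3, an atom whose bonds change, on both sides: on an alkene carbon on the left and on a ring atom bonded to C9 and C6 on the right. The ethyl group is attached through its methylene carbon. The 2-furyl group is attached through a furan carbon bonded to the furan oxygen.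

Neither the kind of energy nor the medium changes: each number is an electronic reaction energy in the gas phase; a difference of 1.0 kcal/mol or less is too close to call; above that, the lower reaction energy is the more negative or less positive one; structures are not part of the comparison: reactants and products are those optimised at B3LYP-D3(BJ)/def2-SVP for both levels; one definition serves both members: right-hand side less left-hand side, taken between the separate, relaxed molecules of the two sides.

The ethyl member has a reaction energy of -32.5 kcal/mol at B3LYP/def2-SVP, the 2-furyl member one of -31.2 kcal/mol, so that the ethyl member lies 1.3 kcal/mol lower.

At B3LYP-D3(BJ)/def2-SVP the reaction energy of the ethyl member is -43.0 kcal/mol and that of the 2-furyl member -42.7 kcal/mol; with a difference of 0.3 kcal/mol no lower member is named.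

The difference, the 2-furyl member's reaction energy less the ethyl member's, is what a formal exchange would cost or give: the 2-furyl member's reaction forwards together with the ethyl member's backwards.

From B3LYP/def2-SVP to B3LYP-D3(BJ)/def2-SVP, -10.5 kcal/mol is the shift of the ethyl member's reaction energy and -11.5 kcal/mol that of the 2-furyl member's; that takes the difference from +1.3 kcal/mol to +0.3 kcal/mol: a change of 1.0 kcal/mol.

The count for this class covers 480 pairs built from 376 reactions: a pair's difference changes by a median of 0.5 kcal/mol, against 9.4 kcal/mol for a reaction energy alone, both as sizes; in eight pairs out of ten the change is 1.2 kcal/mol or less; a lower member is named at B3LYP/def2-SVP in 372 pairs; at B3LYP-D3(BJ)/def2-SVP that member stays lower in 347, gives way in none, and the call is too close in 25; that count includes this pair.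

For one more pair from the class, the difference at B3LYP/def2-SVP serves as the estimate at B3LYP-D3(BJ)/def2-SVP, to within 1.2 kcal/mol eight times out of ten; the ranking is kept in 347 of 372 ranked pairs; one reaction energy alone shifts by 9.4 kcal/mol in the median, at least double the 0.5 kcal/mol of a difference; agreement between the two settings is counted; the accuracy of either level is a separate matter.

In this pair the difference changes by 1.0 kcal/mol, within the rule's 1.2 kcal/mol; and a ranking is possible at B3LYP/def2-SVP (the ethyl member lower) but not at B3LYP-D3(BJ)/def2-SVP.

How often such an estimate holds was counted on some computed cases of the class; for further cases it may hold less often.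

Oxidised sulfur needs a larger basis than def2-SVP. The reaction energies are better taken from ωB97M-V/def2-TZVP, which on the same geometries gives -35.4 kcal/mol for the ethyl member and -36.3 kcal/mol for the 2-furyl member.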